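`C[Si](C)(C)C[C-:3]([CH:6]=[CH2:7])[N+:1](C)=[CH2:8]>>C[Si](C)(C)C[C:3]1=[CH:6][CH2:7][CH2:8][N:1]1C`

`C[N+:1]([C-:3](c1ccccc1F)[CH:6]=[CH2:7])=[CH2:8]>>C[N:1]1[C:3](c2ccccc2F)=[CH:6][CH2:7][CH2:8]1`

Taken from left to right as drawn, each of the two reactions is a 1,5-electrocyclisation of a C-vinyl azomethine ylide.

Single change between the two: the group on C3, which is (trimethylsilyl)methyl in the (trimethylsilyl)methyl member and 2-fluorophenyl in the 2-fluorophenyl member. Left-hand side, both members: one open-chain ylide. C3 carries the formal minus charge and is bonded to N1, which carries the formal plus charge and a double bond to the methylene carbon C8. C3 also carries the vinyl unit, with C6 double-bonded to the terminal C7. Right-hand side, both members: one neutral ring of five atoms, N1, C3, C6, C7 and C8. New bond: C7-C8, which closes the ring. N1-C8 drops to a single bond, C6-C7 drops to a single bond, and C3-C6 rises to a double bond. Nothing else to track in the bonds. Where the group sits: directly on C3 on both sides, so on an atom whose bonds change. In the (trimethylsilyl)methyl member a methylene carbon joins C3, and the silicon sits on that methylene carbon. In the 2-fluorophenyl member a benzene ring carbon joins C3, and the fluorine sits on the ring carbon next to it.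

For both members the reaction energy is taken between the reactant and the product, each at its lowest located minimum, right-hand side less left-hand side; lower means further towards the negative; at 1.0 kcal/mol or less apart, two reaction energies are too close to call; neither the level nor the medium changes: each number is a reaction energy at B3LYP-D3(BJ)/def2-SVP in the gas phase; the structures of reactants and products were optimised once, at B3LYP-D3(BJ)/def2-SVP, and their harmonic frequencies come from that level too; in the free energies the temperature is 298.15 K and each molecule is an ideal gas at 1 atm.

In electronic energy, -39.1 kcal/mol is computed as the reaction energy of the (trimethylsilyl)methyl member, -36.6 kcal/mol as that of the 2-fluorophenyl member; the difference comes to 2.5 kcal/mol, and the lower value belongs to the (trimethylsilyl)methyl member.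

In free energy the (trimethylsilyl)methyl member shows a reaction energy of -36.7 kcal/mol, the 2-fluorophenyl member one of -34.1 kcal/mol, so that the (trimethylsilyl)methyl member lies 2.6 kcal/mol lower.

The difference, the 2-fluorophenyl member's reaction energy less the (trimethylsilyl)methyl member's, is what a formal exchange would cost or give: the 2-fluorophenyl member's reaction forwards together with the (trimethylsilyl)methyl member's backwards.

From electronic energy to free energy, +2.4 kcal/mol is the shift of the (trimethylsilyl)methyl member's reaction energy and +2.5 kcal/mol that of the 2-fluorophenyl member's; that takes the difference from +2.5 kcal/mol to +2.6 kcal/mol: a change of 0.1 kcal/mol.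

For this class the count runs over 154 pairs, which draw on 112 reactions: a pair's difference changes by a median of 0.3 kcal/mol, against 2.7 kcal/mol for a reaction energy alone, both as sizes; in eight pairs out of ten the change is 0.8 kcal/mol or less; 132 pairs can be ranked in electronic energy, and in free energy the ranking is unchanged in 125, reversed in none and lost, as too close, in 7; this pair was itself counted for the class.

Looking ahead to the next pair of this class, no correction is applied: the difference in electronic energy is taken over in free energy, and eight times out of ten that misses by 0.8 kcal/mol or less; of the 132 ranked pairs the ranking survives in 125; for a single reaction energy the median shift is 2.7 kcal/mol: at least twice a difference's 0.3 kcal/mol; what is measured is the change of the kind of energy, not the error of the harmonic treatment.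

For this pair the rule is off by 0.1 kcal/mol, a miss within the 0.8 kcal/mol that covers eight pairs in ten; the (trimethylsilyl)methyl member stays the lower member, in electronic energy and in free energy.

How often such an estimate holds was counted on some computed cases of the class; for further cases it may hold less often.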